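`COC(=O)[C:1](CO)=[CH2:6].C[C:7](=[O:10])[O:9][OH:3]>>COC(=O)[C@:1]1(CO)[CH2:6][O:3]1.C[C:7]([OH:10])=[O:9]`

`CC[C:1](C(=O)OC)=[CH2:6].C[C:7](=[O:10])[O:9][OH:3]>>CC[C@@:1]1(C(=O)OC)[CH2:6][O:3]1.C[C:7]([OH:10])=[O:9]`

The two reactions drawn here belong to one class: read from left to right, each is an epoxidation of an alkene by a peracid (the Prilezhaev reaction).

One group separates the two drawings: the hydroxymethyl member has a hydroxymethyl group on C1, and the ethyl member has an ethyl group on that same atom. C1 is one end of the double bond C6-C1 and gains a bond in the reaction, which places the changed group directly on a reacting atom. The rest of the alkene is shared: C1 also carries a methyl ester, and C6 is a plain methylene end. The oxidant in both reactions is peracetic acid, with C7 bearing the carbonyl oxygen O10 and the chain O9-O3, and with H3 on the outer oxygen O3. The same bonds change in both members. O3 is handed over to the alkene, where C6-O3 and C1-O3 form, and O3-O9 breaks. H3 passes across to the carbonyl oxygen: O3-H3 breaks and H3-O10 forms. C6-C1 drops to a single bond, C7-O10 drops to a single bond, and O9-C7 rises to a double bond. Each alkene becomes an epoxide, a three-membered ring, with the ester and the changed group both on one ring carbon. The other product is acetic acid.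

The level and the medium stay the same throughout: B3LYP-D3(BJ)/def2-SVP, in the gas phase; which barrier is the lower is said only for gaps over 1.0 kcal/mol; the two barriers have one kind of zero: the separated molecules; both kinds of energy are asked on one set of geometries, optimised at B3LYP-D3(BJ)/def2-SVP, with the harmonic frequencies from there; for the free energies every molecule counts as an ideal gas at 1 atm and 298.15 K; two freely moving molecules have become one body at the saddle point, which trades translation and rotation for vibration, and the free energy counts this trade where the electronic energy does not.

The hydroxymethyl member comes to a barrier of 9.3 kcal/mol in electronic energy, the ethyl member to one of 11.6 kcal/mol, a gap of 2.3 kcal/mol with the hydroxymethyl member as the lower.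

The hydroxymethyl member's barrier stands at 20.9 kcal/mol and the ethyl member's at 22.7 kcal/mol in free energy; the hydroxymethyl member's is the lower by 1.8 kcal/mol.

The hydroxymethyl member's barrier moves by +11.6 kcal/mol from electronic energy to free energy, the ethyl member's by +11.1 kcal/mol; the gap between the two, counted as the ethyl member's barrier less the hydroxymethyl member's, changes from +2.3 kcal/mol to +1.8 kcal/mol, by 0.5 kcal/mol.

Across 551 counted pairs of 404 reactions in this class, the median size of a barrier's move is 10.9 kcal/mol, that of a gap's move 0.3 kcal/mol; 0.8 kcal/mol or less holds for eight of ten gaps; among the 390 pairs with a called gap in electronic energy the order is the same in free energy for 361, the other way round for none and too close to call for 29; this pair is one of those counted.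

Should a further pair of this class come up, the gap in electronic energy carries over to free energy as it is, within 0.8 kcal/mol in eight cases of ten; against a gap's 0.3 kcal/mol, a barrier's own median move is 10.9 kcal/mol: twice as much or more; how true the harmonic treatment is lies outside these numbers.

Worked on this pair: a move of 0.5 kcal/mol, within the 0.8 kcal/mol that eight of ten keep; the order of the two holds, with the hydroxymethyl member the lower in electronic energy as in free energy.

How often such an estimate holds was counted on some computed cases of the class; for further cases it may hold less often.

Outside that comparison, on the same geometries, ωB97M-V/def2-TZVP gives electronic barriers of 23.0 kcal/mol for the hydroxymethyl member and 24.4 kcal/mol for the ethyl member, though it may overshoot there.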